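Start with what you can read off the drawing, `COC[N:2]=[N+:6]=[N-:7].C[C:8](C=O)=[CH2:3]>>COC[N:2]1[N:6]=[N:7][C@:8](C)(C=O)[CH2:3]1`. The azide carries its methoxymethyl group on N2, and N7 is its bare terminal nitrogen. On the alkene, C3 is a bare methylene end, while C8 carries a methyl group and a formyl group. Two bonds form, N2-C3 and N7-C8, and the product holds a five-membered ring. What is the one change? In the second member the partner is `[CH2:3]=[C:8](C)CO`, with a hydroxymethyl group in place of the formyl group on C8. That change sits right on an atom that gains a bond.

What should that do? The forecaster reasoned that a formyl group conjugated with the alkene would offer a low-lying acceptor orbital for the azide to donate into. The forecaster expected the hydroxymethyl group to behave like a slightly withdrawing alkyl group with no such effect. It concluded that the formyl member would have the lower barrier, and it put a figure on the gap.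

Unless something else is named, barriers are counted from the separated molecules and given in electronic energy, in the gas phase, at ωB97M-V/def2-TZVP//B3LYP-D3(BJ)/def2-SVP. The blind forecast that the formyl member would have the lower barrier holds: the barrier in electronic energy above the separated molecules at ωB97M-V/def2-TZVP//B3LYP-D3(BJ)/def2-SVP in the gas phase for the formyl member, 17.8 kcal/mol, is lower than that for the hydroxymethyl member, 20.0 kcal/mol. On the size of the gap, the blind forecast of 4.0 kcal/mol for the gap by which the formyl member would lie below the other, both barriers taken in electronic energy above the separated molecules at ωB97M-V/def2-TZVP//B3LYP-D3(BJ)/def2-SVP in the gas phase, came out 1.8 kcal/mol too large, which counts as a hit. The barrier in electronic energy above the separated molecules at ωB97M-V/def2-TZVP//B3LYP-D3(BJ)/def2-SVP in the gas phase of the hydroxymethyl member lies 2.2 kcal/mol above that of the formyl member. A second pair of barriers sits beside these: the barrier in electronic energy above the separated molecules at B3LYP-D3(BJ)/def2-SVP in the gas phase for the formyl member, 10.5 kcal/mol, is lower than that for the hydroxymethyl member, 12.2 kcal/mol.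

Now the transition states, where the reacting atoms form a ring of five atoms in both members. Where should you look? Begin with the bond that forms on C8. N7-C8 at the transition state of the formyl member, 2.32 Å, is longer than that bond at the transition state of the hydroxymethyl member, 2.19 Å. How far has that bond come? For that you need a measure: the bond orders are of Wiberg's kind, in the IAO basis, at B3LYP-D3(BJ)/def2-SVP. The share of its change in bond order that N7-C8 has made at the transition state of the hydroxymethyl member, 34%, is larger than that at the transition state of the formyl member, 28%.

Next comes the bond at the methylene end. N2-C3 at the transition state of the hydroxymethyl member, 2.16 Å, is longer than that bond at the transition state of the formyl member, 2.02 Å. On the same measure, the share of its change in bond order that N2-C3 has made at the transition state of the formyl member, 42%, is larger than that at the transition state of the hydroxymethyl member, 34%.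

What do the two new bonds look like within one member? For the formyl member, N2-C3 at the transition state of the formyl member, 2.02 Å, is shorter than N7-C8, 2.32 Å. The hydroxymethyl member shows N2-C3 at 2.16 Å and N7-C8 at 2.19 Å at the transition state of the hydroxymethyl member. As for the place on the path, the transition state is early in both members.

And where does the step end? The reaction energy in electronic energy between the separate, relaxed molecules of the two sides at ωB97M-V/def2-TZVP//B3LYP-D3(BJ)/def2-SVP in the gas phase for the hydroxymethyl member, -36.4 kcal/mol, is lower than that for the formyl member, -27.8 kcal/mol.

Does the barrier go along with the N7-C8 distance at the transition state?

In this pair the lower barrier in electronic energy above the separated molecules at ωB97M-V/def2-TZVP//B3LYP-D3(BJ)/def2-SVP in the gas phase goes with the longer N7-C8 distance at the transition state.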